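`CN(C)C(=O)[C@@:1]12O[C@@H:4]([CH:3]=[CH:8]1)[C:9](C(F)(F)F)=[C:6]2C(F)(F)F`

Two bonds have to break, C1-C8 and C4-C3, and the reaction as drawn is `CN(C)C(=O)[C@@:1]12O[C@@H:4]([CH:3]=[CH:8]1)[C:9](C(F)(F)F)=[C:6]2C(F)(F)F>>CN(C)C(=O)[c:1]1o[cH:4][c:9](C(F)(F)F)[c:6]1C(F)(F)F.[CH:8]#[CH:3]`. As drawn, from left to right, this step is a retro-Diels-Alder loss of an alkyne from a 7-oxanorbornadiene to a furan.

The reactant is `CN(C)C(=O)[C@:1]12[CH:8]=[CH:3][C@H:4](O1)[C:9](C(F)(F)F)=[C:6]2C(F)(F)F`, and the products are the furan `CN(C)C(=O)[c:1]1o[cH:4][c:9](C(F)(F)F)[c:6]1C(F)(F)F` and the alkyne `[CH:8]#[CH:3]`. In the reactant, C1 and C4 are the two bridgehead carbons. Each is bonded to the bridging oxygen and to two ring carbons: C1 to C8 and C6, and C4 to C3 and C9. Two carbon bridges run between these bridgeheads, the pair C8 and C3, joined by a double bond, and the pair C6 and C9, also joined by a double bond. The six carbons C1, C8, C3, C4, C9 and C6 make up a six-membered ring, and the oxygen closes two five-membered rings across it.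

Breaking C1-C8 and C4-C3 sets the pair C3 and C8 free as a molecule of its own. Every pair of atoms bonded in the products is already bonded in the reactant, so what is made here is bond order along existing bonds. C3-C8 rises to a triple bond. With the furan written in alternating bonds, C1-C6 rises to a double bond, C9-C4 rises to a double bond, and C6-C9 drops to a single bond. The furan ring consists of C1, the oxygen, C4, C9 and C6, and the oxygen keeps its bonds to C1 and C4.

The reacting atoms differ in what they carry. C1 bears the dimethylamide group, attached through its carbonyl carbon, whereas C4 bears a hydrogen. The two breaking bonds therefore end at differently substituted bridgeheads, and the reactant has no symmetry that makes them equivalent. C6 and C9 each bear a trifluoromethyl group, with C6 bonded to C1 and C9 bonded to C4. C3 and C8 each carry one hydrogen, and both hydrogens leave with the alkyne. In the furan, the dimethylamide group stands on C1, beside the oxygen, and the hydrogen on C4 stands on the other side of that oxygen.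

How far a bond has come means the share that it has made of its change in Wiberg bond order between the path's two ends; energies are electronic, at B3LYP-D3(BJ)/def2-SVP, in the gas phase, counted from the minimum at the reactant end of the path. The step has a barrier of 36.6 kcal/mol and a reaction energy of +9.9 kcal/mol. At the saddle point C1-C8 measures 2.10 Å (bond order 0.40) and C4-C3 measures 2.15 Å (bond order 0.39). 59%: so far, on the mean, the two breaking bonds have come at the saddle point; over 90 steps of the class, computed alike, the median is 60%, and the middle eight tenths run from 59% to 62%: this step lies at the lower edge of that span, within a point of its end. Halved at the median of their reaction energies, +11.2 kcal/mol, these steps show a median of 60% at the saddle points of the less uphill half and of 61% in the other half: within a point of each other: in this class the two halves do not part; this step is of the less uphill half. Three classes, computed alike and ordered by their median reaction energies, each with that median and, behind it, the median of how far the bonds have come at its saddle points: an epoxidation of an alkene by a peracid (the Prilezhaev reaction), 120 steps: -52.6 kcal/mol, 28%; a six-electron ring closure of a dienylketene to a cyclohexa-2,4-dienone, 94 steps: -28.2 kcal/mol, 28%; this step's class, 90 steps: +11.2 kcal/mol, 60%. Within 2 points of the median of this step's class: there lie eight of ten or more of its steps, and so much a next step of the class has to allow for.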